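What could the forecaster see, and what not? It saw the structures, the bonds that change, the level, the medium and what was asked. What it could not see was any energy, any length or any bond order from the calculation. The structures are these: `Oc1ccc(cc1)/C=C/[c:9]1[cH:11][c:1]([O:5][CH2:2][CH:10]=[CH2:4])c2C=CC(C)(C)Oc2[cH:3]1>>[C:1]1(C2C=CC(C)(OC=2[CH:3]=[C:9]([C@@H:11]1[CH2:4][CH:10]=[CH2:2])/C=C/c1ccc(cc1)O)C)=[O:5]`. As drawn, the step is a Claisen rearrangement of an allyl aryl ether.

In the reactant O5 links C1 of the benzene ring to the allyl chain of C2, C10 and C4. In the product C4 sits on C11, and O5 is a carbonyl oxygen on C1. So C4-C11 forms and C2-O5 breaks. O5-C1 turns into a double bond, C10-C2 turns into a double bond, and C4-C10 drops to a single bond.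

What would the step cost? The forecaster reasoned that the main cost should be giving up the benzene ring. It reasoned that forming the carbonyl group would repay that cost only in part. The forecaster concluded that the step should be uphill. The substituents were expected to act only in a small way. The forecaster thought that the styryl group on C9 might lower the barrier slightly through conjugation with the new double bond. It also expected that group to add some contact near C11. The forecaster judged that the ring oxygen para to C11 should donate electron density to the developing product ring for a small further stabilisation.

And the geometry? The forecaster expected the carbon-oxygen bond to be clearly stretched from its normal length. The forecaster reasoned that the uphill step should place the transition state fairly late, with C4-C11 formed to a moderate extent. C4-C11 should stay a little longer than C2-O5, since carbon-carbon bonding at a ring position should develop reluctantly.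

What stands behind the numbers that can test this? Both geometries and energies were taken from a neural network potential named OrbMol v2. For all that comes next, gas-phase electronic energy is meant, measured from the reactant-side minimum.

The balance between the two structures has to be known first, and the calculation reports a reaction energy that comes to 0.6 kcal/mol from the first minimum to the last. How high is the saddle point? The reactant faces a 33.0 kcal/mol barrier. The blind guess of 35.0 kcal/mol for the barrier ended up 2.0 kcal/mol too high. The barrier comes from one initial conformer.

How far have the bonds changed there? The bond orders are of Wiberg's kind, taken from GFN2-xTB. For the two bonds that form and break, the transition state has a bond order of 0.36 for C4-C11 in the transition state and a bond order of 0.37 for C2-O5. In the ring, the same structure shows a bond order of 1.21 for C1-C11, a bond order of 1.22 for C11-C9 and a bond order of 1.49 for C9-C3. The carbonyl bond comes with a bond order of 1.39 for O5-C1. The allyl chain carries a bond order of 1.45 for C10-C2 and a bond order of 1.47 for C4-C10.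

Do the distances answer the same question? The yardstick for the new bond is C4-C11 at 1.56 Å at the path's product end. The saddle point has C4-C11 measuring 2.15 Å in the transition structure. The guess of 2.35 Å for C4-C11 turned out 0.20 Å too long.

What of the bond that breaks? The reactant supplies its yardstick, C2-O5 at 1.43 Å at the reactant end. The saddle point has C2-O5 of length 2.00 Å in the transition structure. The guess of 2.20 Å for C2-O5 ended up 0.20 Å too long. The potential mimics ωB97M-V with def2-TZVPD. One shift fitted to DFT on similar steps lowered the energy of the saddle point by three tenths of a kcal/mol.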